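`c1ccc(-[c:8]2o[cH:1][cH:7][cH:3]2)cc1.FC(F)[CH:2]=[O:9]`

C8, the furan carbon beside the ring oxygen, bears the phenyl group, and C1, on the other side of that oxygen, bears a hydrogen. C3 and C7 complete the five-membered ring between them. The aldehyde carbon C2 bears a hydrogen and the difluoromethyl group, and it is doubly bonded to O9. The step as drawn is `c1ccc(-[c:8]2o[cH:1][cH:7][cH:3]2)cc1.FC(F)[CH:2]=[O:9]>>FC(F)[C@@H:2]1[C@:8]2(c3ccccc3)O[C@@H:1]([CH:7]=[CH:3]2)[O:9]1`. The step drawn here, read from left to right, is a hetero-Diels-Alder reaction of a diene with a heterodienophile.

Read from the drawing, C8-C2 forms and C1-O9 forms. C2-O9 drops to a single bond, C8-C3 and C7-C1 drop to single bonds, and C3-C7 rises to a double bond. The saddle point is exo, and its reacting atoms form a ring of six atoms.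

The forecaster reasoned that the furan ring would give up its stabilisation at the saddle point and in the product, and that this would raise the barrier. It expected the difluoromethyl group to make the carbonyl carbon a better acceptor and to lower the barrier somewhat. The forecaster argued that the phenyl group would lose its conjugation with the ring as C8 became quaternary. The forecaster thought that turning the carbonyl double bond into two single bonds would yield less net gain than an alkene would. It concluded that these losses would nearly cancel the gain of two new sigma bonds, and that the reaction would still run slightly downhill.

Here the level is ωB97M-V/def2-TZVP//B3LYP-D3(BJ)/def2-SVP in the gas phase, energies are told in electronic energy and a barrier is measured from the separated molecules, save where something else is named. The calculation finds a 20.1 kcal/mol barrier in electronic energy above the separated molecules at ωB97M-V/def2-TZVP//B3LYP-D3(BJ)/def2-SVP in the gas phase. The blind forecast of 27.0 kcal/mol for the barrier in electronic energy above the separated molecules at ωB97M-V/def2-TZVP//B3LYP-D3(BJ)/def2-SVP in the gas phase turned out 6.9 kcal/mol too high.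

Zero-point energy is the next term, and with it the saddle point stands at a 21.6 kcal/mol barrier in electronic energy with zero-point energy above the separated molecules at ωB97M-V/def2-TZVP//B3LYP-D3(BJ)/def2-SVP in the gas phase. Thermal terms come in with the enthalpy, which gives a 20.8 kcal/mol barrier in enthalpy above the separated molecules at ωB97M-V/def2-TZVP//B3LYP-D3(BJ)/def2-SVP in the gas phase. The harmonic free energy then appears as a 35.8 kcal/mol barrier in free energy (harmonic, 1 atm) above the separated molecules at ωB97M-V/def2-TZVP//B3LYP-D3(BJ)/def2-SVP in the gas phase. Treating the low modes differently leads to a 36.1 kcal/mol barrier in free energy (low modes after Grimme, 1 atm) above the separated molecules at ωB97M-V/def2-TZVP//B3LYP-D3(BJ)/def2-SVP in the gas phase.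

The standard state of a free energy names the reference concentration of each dissolved species, the amount per unit volume at which its free energy is counted. With that reference, the harmonic treatment stands at a 33.9 kcal/mol barrier in free energy (harmonic, 1 M) above the separated molecules at ωB97M-V/def2-TZVP//B3LYP-D3(BJ)/def2-SVP in the gas phase. The low modes after Grimme, on the same reference, yield a 34.3 kcal/mol barrier in free energy (low modes after Grimme, 1 M) above the separated molecules at ωB97M-V/def2-TZVP//B3LYP-D3(BJ)/def2-SVP in the gas phase.

What remains is where the step leads. The separate molecules show a reaction energy that comes to -2.2 kcal/mol in electronic energy between the separate, relaxed molecules of the two sides at ωB97M-V/def2-TZVP//B3LYP-D3(BJ)/def2-SVP in the gas phase. The blind forecast of -6.0 kcal/mol for the reaction energy in electronic energy between the separate, relaxed molecules of the two sides at ωB97M-V/def2-TZVP//B3LYP-D3(BJ)/def2-SVP in the gas phase turned out 3.8 kcal/mol too low. The path shows a reaction energy that comes to 2.7 kcal/mol in electronic energy between the minima at the two ends of the path at ωB97M-V/def2-TZVP//B3LYP-D3(BJ)/def2-SVP in the gas phase. The same path also shows a reaction energy that comes to 10.0 kcal/mol in electronic energy between the minima at the two ends of the path at B3LYP-D3(BJ)/def2-SVP in the gas phase.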